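The bonds to be made and broken come straight off the drawing: `C[C:1]#[N+:5][C-:4](c1ccc([N+](=O)[O-])cc1)[CH:2]=[CH2:9]>>C[C:1]1=[N:5][C:4](c2ccc([N+](=O)[O-])cc2)=[CH:2][CH2:9]1`. The step drawn here, read from left to right, is a 1,5-electrocyclisation of a C-vinyl nitrile ylide. One bond is new, C1-C9, and none is drawn as breaking outright; the remaining changes are changes of bond order along the chain between those two carbons. The reactant is an open chain of five atoms, C1, N5, C4, C2 and C9, with a carbon at each end. C1 carries a methyl group and is triply bonded to N5, which bears the formal positive charge. N5 is singly bonded to C4, which bears the formal negative charge. C4 also carries a para-nitrophenyl group and the vinyl group, whose inner carbon is C2 and whose terminal methylene carbon is C9. C2 holds one hydrogen, C9 two. The new C1-C9 bond joins the methyl-bearing carbon to that methylene end and closes a five-membered ring. C1-N5 is drawn double in the product. C4-C2 rises to a double bond, and C2-C9 drops to a single bond. Both formal charges are gone from the product as drawn, and C9 is now a ring methylene between C1 and C2. In this class one molecule passes through the saddle point; level, geometries and harmonic frequencies: B3LYP-D3(BJ)/def2-SVP, gas phase; both barriers count from the reactant at its lowest located minimum. The zero-point energy is the vibrational energy left at absolute zero; the saddle point's share less the starting point's is added to the electronic barrier. With zero-point energy the barrier of this step reads 11.2 kcal/mol, in electronic energy 11.7 kcal/mol: they differ by the correction, -0.5 kcal/mol. In the 73 steps counted for this class the median correction is -0.5 kcal/mol, four in five from -0.6 kcal/mol to -0.3 kcal/mol; this step's correction lies inside that range. Taking 0.5 kcal/mol off the electronic barrier of each of these steps gave the one with zero-point energy to within 0.2 kcal/mol in at least four cases in five: the margin to keep. Here: 11.2 kcal/mol with the median correction, 11.2 kcal/mol by the calculation: 0.0 kcal/mol apart, inside the margin.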